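In `CCC/[C:9](C)=[S+:7]/[O-:5].CC(C)[C:1]#[CH:8]>>CCC[C@:9]1(C)[S:7][O:5][C:1](C(C)C)=[CH:8]1`, the bonds that have to be made are C9-C8 and O5-C1, and the drawn structures break none outright: C9-S7 drops to a single bond and C8-C1 drops to a double bond, while S7-O5 stands as a single bond on both sides. The step drawn here, read from left to right, is a 1,3-dipolar cycloaddition of a sulfine (a thiocarbonyl oxide) to an alkyne.

The sulfine is a neutral molecule with separated formal charges: S7 carries the positive charge, and O5, bound to S7 alone, carries the negative one. C9 is the carbon of the carbon-sulfur double bond. It bears a methyl group and a straight propyl chain, joined through a methylene group, and it has no hydrogen. The alkyne has its triple bond at the end of the chain: C8 is the terminal carbon and keeps its one hydrogen, while C1 bears an isopropyl group, joined through the branching carbon that carries two methyl groups.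

Each of the two new bonds joins one end of the sulfine's chain of C9, S7 and O5 to one of the alkyne carbons. C9 is bonded to C8, the carbon with the hydrogen, and O5 is bonded to C1, the carbon with the isopropyl group. In the product, C9, S7, O5, C1 and C8 make up a ring of five, with C8-C1 as its one double bond and with sulfur and oxygen as ring neighbours, joined by S7-O5. The formal charges are gone from the drawing. C9 is now a ring carbon with four different neighbours, namely the methyl group, the propyl chain, S7 and C8, and the product is drawn with one defined configuration there. The isopropyl group stays on C1, now the ring neighbour of O5, and the hydrogen stays on C8, which stands between C9 and C1 in the ring. At the saddle point of this step the reacting atoms form a ring of five atoms.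

How far a bond has come means the share that it has made of its change in Wiberg bond order between the path's two ends; energies are electronic, at B3LYP-D3(BJ)/def2-SVP, in the gas phase, counted from the complex of the two partners. The step has a barrier of 20.5 kcal/mol and a reaction energy of -53.7 kcal/mol. The saddle point in numbers: C9-C8 2.15 Å (bond order 0.37) and O5-C1 2.29 Å (bond order 0.24). There the two forming bonds have come 30% of their way on the mean; in its class, 405 steps computed alike, the median is 30% and eight of ten lie between 28% and 31%: this step lies at that median. These steps split at their median reaction energy, -57.5 kcal/mol: the more downhill half has its saddle points at a median of 29%, the other half at 30%: within a point of each other: in this class the two halves do not part; this step is of the less downhill half. Three classes computed alike, in the order of their median reaction energies, each with that median and with the median of how far the bonds have come at its saddle points: this step's own class, 405 steps: -57.5 kcal/mol, 30%; 54 steps of the kind a ring closure of an alpha-diazoimine to a 1,2,3-triazole: -22.4 kcal/mol, 20%; 128 steps of the kind a loss of dihydrogen from a five-membered ring (a 1,4-elimination across the ring): +10.1 kcal/mol, 47%. Eight of ten or more of the steps of this step's class keep within 2 points of its median; allow for as much on a next step of the class. A basis as small as def2-SVP describes oxidised sulfur poorly. On the same geometries the more reliable ωB97M-V/def2-TZVP gives this step a barrier of 27.9 kcal/mol and a reaction energy of -45.0 kcal/mol. At ωB97M-V/def2-TZVP the median reaction energy for this step's class would be about -50 kcal/mol in place of -57.5 kcal/mol.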